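What sits on the reacting atoms? Read it off the drawing, `C[C:5](=[O:3])[C@H:8](c1ccoc1)[SiH3:9]>>C/[C:5]([O:3][SiH3:9])=[CH:8]\c1ccoc1`: C8 carries a hydrogen, a silyl group whose silicon Si9 bears three hydrogens, and a furan ring, bonded through a ring carbon that is not next to the ring oxygen; its neighbour C5 carries a methyl group and the carbonyl oxygen O3. As drawn, from left to right, this step is a 1,3-shift of a silyl group from carbon to oxygen.

What is the molecule on the left, `C[C:5](=[O:3])[C@@H:8]([SiH3:9])c1ccoc1`? You are looking at a methyl ketone whose carbon C8, next to the carbonyl group, is a stereocentre with four different partners: a hydrogen, Si9, the furan ring and C5. And the molecule on the right, `C/[C:5](=[CH:8]\c1ccoc1)[O:3][SiH3:9]`? That is a silyl enol ether: C5 bears the methyl group and O3, O3 bears Si9, and C8 bears a hydrogen and the furan ring. Is C8 a stereocentre on this side? No: it is an alkene carbon with three partners. Which bonds differ between your two structures? Si9-O3 is the new bond and Si9-C8 is gone, as Si9 passes from C8 to O3. C5-O3 drops to a single bond, and C8-C5 rises to a double bond.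

A reaction energy is the difference between the reactant and the product, each at its lowest located minimum; both levels are run on one set of geometries, from B3LYP-D3(BJ)/def2-SVP; all energies are electronic energies in the gas phase. The reaction energy of this step is -10.3 kcal/mol at B3LYP/def2-SVP, -8.4 kcal/mol at B3LYP-D3(BJ)/def2-SVP: a shift of +1.9 kcal/mol. Over 203 counted steps of this class, the median shift is +1.4 kcal/mol, with eight of ten between +0.2 kcal/mol and +2.8 kcal/mol; among those counted, this step lies inside that span. For a further step of this class, add 1.4 kcal/mol to its reaction energy at B3LYP/def2-SVP to estimate the one at B3LYP-D3(BJ)/def2-SVP, allowing 1.4 kcal/mol (how far the span above reaches from its median); it is the shift's spread that the margin measures: how near either level comes to the true value is another matter. Applied to this step, the rule turns -10.3 kcal/mol into -8.9 kcal/mol (plus 1.4 kcal/mol), where B3LYP-D3(BJ)/def2-SVP gives -8.4 kcal/mol, 0.5 kcal/mol away, inside the margin.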